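How far along its path does the saddle point of this step lie, and where does that stand among the steps of its class?

Good question, and the place to begin is the drawing, `CC[C:1]#[N+:9][N-:3]C.C1C[C:6](=[O:2])C1>>CC[C:1]1=[N:9][N:3](C)[C:6]2(CCC2)[O:2]1`, with what sits on or next to the reacting atoms. One molecule, `CC[C:1]#[N+:9][N-:3]C`, offers a chain of three reacting atoms: C1, N9 and N3. C1, at one end of the chain, carries an ethyl group, and N3, at the other end, carries a methyl group. N9, in the middle, carries no group at all. As drawn, N9 has a formal positive charge, N3 has a formal negative charge, and C1 is joined to N9 by a triple bond.

The other molecule, `[O:2]=[C:6]1CCC1`, is cyclobutanone, a ring of four carbon atoms with C6 as its carbonyl carbon. O2 is double-bonded to C6 and carries nothing else. The two ring neighbours of C6 are methylene groups, and the remaining ring atom is a methylene group as well. C6 itself bears no hydrogen.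

As drawn, from left to right, this step is a 1,3-dipolar cycloaddition of a nitrile imine to a carbonyl group.

Now let us go through what changes, one bond at a time. Two new bonds form in this step. C1-O2 joins the carbon end of the chain to the oxygen of the ketone, and N3-C6 joins the nitrogen end of the chain to the carbonyl carbon. No bond breaks in the drawing. O2-C6 drops to a single bond. C1-N9, drawn triple in the reactant, is drawn double in the product, `CCC1=NN(C)C2(CCC2)O1`.

Look at that product closely. The atoms C1, N9, N3, C6 and O2 now make up a five-membered ring. C1 still carries its ethyl group, and N3 still carries its methyl group. The formal charges of the chain are gone from the drawing. C6 now belongs to two rings, the new one and the four-membered ring of the ketone, which comes through the step intact.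

Between the two molecules and this product lies a saddle point, and there the reacting atoms C1, O2, C6, N3 and N9 form a ring of five atoms.

A bond's progress is the share made of its change in Wiberg bond order from end to end of the path; the energies, electronic, in the gas phase, at B3LYP-D3(BJ)/def2-SVP, count from the complex of the two partners. 10.9 kcal/mol up to the saddle point, -41.9 kcal/mol from end to end of the path. The saddle point in numbers: C1-O2 2.11 Å (bond order 0.22) and N3-C6 2.15 Å (bond order 0.32). There the two forming bonds have come 27% of their way on the mean; in its class, 54 steps computed alike, the median is 26% and eight of ten lie between 25% and 29%: this step lies inside that span. Of these steps the half with a reaction energy of -42.9 kcal/mol or under has its saddle points at a median of 26%, the other half at 27%: within a point of each other: in this class the two halves do not part; this step is of the less downhill half. Over 154 classes computed alike the classes' saddle points lie at a median of 26% in the most downhill third of the classes, by their median reaction energies (-108.0 kcal/mol to -35.0 kcal/mol), of 39% in the middle third and of 51% in the third at the uphill end (-10.0 kcal/mol to +38.3 kcal/mol); this step's class, at -42.9 kcal/mol, stands in the first third; for related steps textbooks know this direction, the more downhill the earlier the saddle point, as the Hammond postulate. A next step of this step's class has 3 points to allow for around the class's median: eight of ten or more of its steps keep within that.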